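Groups around the reacting atoms, read straight off the drawing: `CCO[C:6]1=[C:5](C)[N:4](C)[C:10](=[O:9])[C:8]1=[O:1]>>CCO[C:6](/[C:5](C)=[N:4]/C)=[C:8]=[O:1].[C-:10]#[O+:9]`. The step drawn here, read from left to right, is a loss of carbon monoxide from a pyrrole-2,3-dione to an imidoylketene. On the left stands one molecule, a five-membered ring with a single nitrogen. N4 carries a methyl group and is bonded to the carbonyl carbon C10, whose oxygen is O9, and to C5, which carries a methyl group of its own. C8 is a second carbonyl carbon, with O1 as its oxygen, bonded directly to C10. Its other ring neighbour is C6, which bears the ethoxy group. C5 and C6 share the ring's one carbon-carbon double bond. On the right stand two molecules. One is carbon monoxide, made of C10 and O9, drawn with a triple bond, a formal minus on C10 and a formal plus on O9. The other is the open-chain imidoylketene. Two bonds break, N4-C10 and C10-C8, both at C10, and that opens the ring. No bond joins a new pair of atoms. N4-C5 rises to a double bond, which makes C5 an imine carbon. C8-C6 rises to a double bond, and C6-C5 drops to a single bond. C8 ends as the central ketene carbon, double-bonded to C6 and to O1. Each reaction energy is taken between the separate, relaxed molecules of the two sides; one set of geometries, optimised at B3LYP-D3(BJ)/def2-SVP, serves both levels; the comparison is of electronic energies in the gas phase. For this step the calculation gives a reaction energy of 50.2 kcal/mol at B3LYP-D3(BJ)/def2-SVP and of 38.7 kcal/mol at ωB97M-V/def2-TZVP; the shift is -11.5 kcal/mol. For this class (226 counted steps), the shift has a median of -10.5 kcal/mol, eight of ten from -11.2 kcal/mol to -9.6 kcal/mol; among those counted, this step lies under that span. For a further step of this class, take 10.5 kcal/mol off the value at B3LYP-D3(BJ)/def2-SVP, and the result estimates that step's reaction energy at ωB97M-V/def2-TZVP, give or take 0.9 kcal/mol, as far as that span reaches from the median; it is the shift's spread that the margin measures: how near either level comes to the true value is another matter. This step by the rule: 50.2 kcal/mol less 10.5 kcal/mol comes to 39.7 kcal/mol; at ωB97M-V/def2-TZVP the calculation gives 38.7 kcal/mol, a gap of 1.0 kcal/mol, outside the margin.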